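Begin with the groups on the reacting atoms, which you can read straight off the reaction as drawn: `C[C:8]([CH3:6])=[CH:2][C-:1](C)[N+:3]#[C:9]c1c(F)c(F)c(F)c(F)c1F>>C[C:8](=[CH2:6])/[CH:2]=[C:1](C)\[N:3]=[CH:9]\c1c(F)c(F)c(F)c(F)c1F`. The step drawn here, read from left to right, is a [1,6] shift of hydrogen from a methyl group, cis to the dipole on the far carbon of the vinyl group, to the nitrile carbon of a C-vinyl nitrile ylide, giving a 2-azatriene. What sits on C9? A pentafluorophenyl group, and a triple bond to N3, the atom with the formal positive charge. What sits on C1, the neighbour of N3 on its other side? A methyl group, the formal negative charge, and a single bond to C2. C2 bears one hydrogen and is double-bonded to C8. And C8? It carries two methyl groups, and the one that reacts has C6 as its carbon, with H6 as one of its three hydrogens. Which bonds change, then? H6-C6 breaks and H6-C9 forms, so the hydrogen H6 ends up on C9, at the far end of the chain from C6. Along that chain, C6-C8 rises to a double bond, C8-C2 drops to a single bond, and C2-C1 rises to a double bond. The triple bond at the nitrile carbon is drawn as a double bond on the right-hand side. What is new in the product? It is a neutral open chain with three double bonds: C6 is now a methylene end, and C9 bears the former H6 beside the pentafluorophenyl group. Measured from the reactant at its lowest located minimum, the two barriers share one level, B3LYP-D3(BJ)/def2-SVP in the gas phase, which also gave geometries and harmonic frequencies; in this class one molecule passes through the saddle point. The energy that vibrations keep at absolute zero, the zero-point energy, differs between starting point and saddle point: that difference is added to the electronic barrier. This step's correction, -2.5 kcal/mol, is the barrier with zero-point energy, 8.2 kcal/mol, less the electronic barrier, 10.7 kcal/mol. Among 166 steps of this class the correction runs from -2.5 kcal/mol to -2.0 kcal/mol in four cases of five, with -2.2 kcal/mol as its median; the step told here lies at the lower end of that range. A margin of 0.3 kcal/mol around the electronic barrier less 2.2 kcal/mol took in at least four in five of these steps: keep it for a further step. For this step the median correction gives 8.5 kcal/mol, the computed barrier 8.2 kcal/mol: a gap of 0.3 kcal/mol, inside the margin.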